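In `[BH3-:5][NH3+:3].c1cncc([C:4](C2CC2)=[O:6])c1>>[BH2:5][NH2:3].c1cncc([C@H:4](C2CC2)[OH:6])c1`, two bonds form, H3-O6 and H5-C4, and two break, H3-N3 and B5-H5. As drawn, from left to right, this step is a transfer of two hydrogens from an amine borane to a carbonyl group.

What are the two molecules? The first, `[BH3-:5][NH3+:3]`, is the amine borane: B5 bears three hydrogens and a formal negative charge, N3 bears three hydrogens and a formal positive charge, and B5-N3 joins them. The second, `[O:6]=[C:4](c1cccnc1)C1CC1`, is a ketone: C4 is double-bonded to O6 and carries a three-membered carbon ring and a six-membered pyridine ring. One ring carbon stands between the ring nitrogen and the carbon that bears C4.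

Which hydrogen ends on which atom? H3 leaves N3 for O6, and H5 leaves B5 for C4.

What is new in the products? C4-O6 drops to a single bond. In `[OH:6][C@H:4](c1cccnc1)C1CC1`, an alcohol, C4 is a stereocentre as drawn, and O6 is a hydroxyl oxygen. In `[BH2:5][NH2:3]`, B5 and N3 each bear two hydrogens and no formal charge.

Counted from the separated molecules: electronic energies, gas phase, geometries from B3LYP-D3(BJ)/def2-SVP throughout. This step's barrier is 9.6 kcal/mol at B3LYP/def2-SVP and 3.4 kcal/mol at B3LYP-D3(BJ)/def2-SVP: it moves by -6.2 kcal/mol. The 53 steps of its class computed alike show -5.6 kcal/mol in the median for that change, eight of ten between -6.5 kcal/mol and -4.8 kcal/mol: this step lies inside that span. The barrier at B3LYP-D3(BJ)/def2-SVP of a next step computed alike is estimated by its barrier at B3LYP/def2-SVP with the class's median added, give or take 0.9 kcal/mol: in the class itself that held for eight of ten or more of the steps. Taken as it is, this step's barrier at B3LYP/def2-SVP misses the one at B3LYP-D3(BJ)/def2-SVP by 6.2 kcal/mol; with the median added the sum reads 4.0 kcal/mol and misses by 0.6 kcal/mol: within the allowance. The 53 steps counted include this step.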